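`N1[C@H:5]([C:4]#[CH:6])[C@@H:2]1[C:3]#[N:8]`

Two bonds carry the skeletal change in this rearrangement: C6-N8 forms and C5-C2 breaks. The reactant is `N1[C@H:5]([C:4]#[CH:6])[C@@H:2]1[C:3]#[N:8]`, a three-membered ring made of one nitrogen atom and the two carbon atoms C5 and C2. C5 bears an ethynyl group, whose inner carbon is C4 and whose terminal carbon is C6. C2 bears a cyano group, built from C3 and N8. The product is `N1[CH:5]=[C:4]=[CH:6][N:8]=[C:3]=[CH:2]1`, a seven-membered ring that still contains the ring nitrogen of the reactant.

The drawn structures show how the remaining bonds adjust. C6-C4 is a triple bond in the reactant and a double bond in the product. C3-N8 goes the same way, from a triple bond to a double bond. C4-C5 rises to a double bond, and C2-C3 rises to a double bond as well. The six atoms C5, C4, C6, N8, C3 and C2 are linked in a closed loop of changing bonds, and the reacting atoms form a ring of six atoms in the transition state. The ring nitrogen stays bonded to C5 and C2 throughout and bridges the two ends of the bond that opens.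

Three questions are open. Do the bond changes run through in a single passage or with a pause between them? Where on the path does the transition state lie? How high is the barrier?

Two conventions are needed to follow the path: the bond orders are of Wiberg's kind, in the IAO basis, and what follows is electronic energy at B3LYP-D3(BJ)/def2-SVP in the gas phase wherever nothing else is named, with each barrier counted from the minimum at the reactant end of the path.

On the course of the bond changes, along the path the bonds change in one stage. As for the location of the saddle point, the transition state comes at 63% of the stretch of the path in which the bonds change, and judged by how far the bond changes have come, the transition state is central.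

At that point the things to look at are the distance between the terminal alkyne carbon and the cyano nitrogen, and the length of the ring bond that is opening. According to the calculation, 63% into the stretch of the path in which the bonds change, the electronic energy at B3LYP-D3(BJ)/def2-SVP in the gas phase stands at 41.0 kcal/mol above the minimum at the reactant end of the path; C6-N8 is 1.80 Å long (bond order 0.55), C5-C2 is 1.92 Å long (0.42). For the climb along the path the calculation gives a barrier of 41.0 kcal/mol in electronic energy above the minimum at the reactant end of the path at B3LYP-D3(BJ)/def2-SVP in the gas phase. A single-point energy on the same geometries gives a barrier of 48.3 kcal/mol in electronic energy above the minimum at the reactant end of the path at ωB97M-V/def2-TZVP//B3LYP-D3(BJ)/def2-SVP in the gas phase.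

Each of the two skeletal bonds also has its own midpoint on the path. For the bond being made, C6-N8 reaches half of its change at 63% of the stretch of the path in which the bonds change. For the bond being opened, C5-C2 reaches half of its change at 55% of that stretch.

What remains is the product end of the stretch. The quantities to inspect there are again the two skeletal distances, their bond orders, and the energy of the molecule. According to the calculation, 98% into the stretch of the path in which the bonds change, the electronic energy at B3LYP-D3(BJ)/def2-SVP in the gas phase stands at 33.0 kcal/mol above the minimum at the reactant end of the path; C6-N8 is 1.46 Å long (bond order 1.01), C5-C2 is 2.17 Å long (0.15).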